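`C[Si-:4](C)[S@@H+:8]C1(c2ccc(Cl)cc2)CC1`

Question: how high is the barrier for moving H8 from S8 to Si4, and what does each level of theory give for that barrier on one set of optimised structures?

Si4 carries two methyl groups and a formal negative charge. S8 carries a formal positive charge, H8 and a carbon of a small ring, and Si4 and S8 are joined by a bond drawn single. That ring carbon also bears a para-chlorophenyl group, and the ring has three members. The reaction as drawn is `C[Si-:4](C)[S@@H+:8]C1(c2ccc(Cl)cc2)CC1>>C[SiH:4](C)[S:8]C1(c2ccc(Cl)cc2)CC1`. One bond forms, Si4-H8, and one breaks, S8-H8, and the formal charges on Si4 and S8 are gone in the product. The step drawn here, read from left to right, is a shift of a hydrogen from sulfur to silicon in the Lewis adduct of a silylene with a single thiol molecule, the second half of the insertion into the S-H bond, computed in the gas phase.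

The saddle point and the minima on both sides were optimised at B3LYP-D3(BJ)/def2-SVP, and every other level here is a single point on those geometries. Three questions are open. What barrier does each level give? What reaction energy does each level give? How large is each shift against the level of the geometry, and in which direction does it go?

Unless something else is named, an energy here is an electronic energy at B3LYP-D3(BJ)/def2-SVP in the gas phase and a barrier is counted from the reactant at its lowest located minimum. For the passage of H8 from S8 to Si4, the calculation arrives at a 10.7 kcal/mol barrier at B3LYP-D3(BJ)/def2-SVP in the gas phase, in electronic energy, above the reactant at its lowest located minimum. A first single point on these structures returns a 10.4 kcal/mol barrier at B3LYP/6-31G(d)//B3LYP-D3(BJ)/def2-SVP in the gas phase, in electronic energy, above the reactant at its lowest located minimum. A change of basis set brings a 9.5 kcal/mol barrier at B3LYP/def2-SVP//B3LYP-D3(BJ)/def2-SVP in the gas phase, in electronic energy, above the reactant at its lowest located minimum. Another functional on that basis set delivers a 12.5 kcal/mol barrier at ωB97X-D/def2-SVP//B3LYP-D3(BJ)/def2-SVP in the gas phase, in electronic energy, above the reactant at its lowest located minimum. The final pair of levels shares a further basis set. Its first member yields a 14.0 kcal/mol barrier at M06-2X/def2-TZVP//B3LYP-D3(BJ)/def2-SVP in the gas phase, in electronic energy, above the reactant at its lowest located minimum. Its second member yields a 15.0 kcal/mol barrier at ωB97M-V/def2-TZVP//B3LYP-D3(BJ)/def2-SVP in the gas phase, in electronic energy, above the reactant at its lowest located minimum.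

Now the whole step, from the charged reactant to the neutral product `C[SiH](C)SC1(c2ccc(Cl)cc2)CC1`. The level of the geometry assigns it a reaction energy of -53.2 kcal/mol at B3LYP-D3(BJ)/def2-SVP in the gas phase, in electronic energy, between the reactant and the product, each at its lowest located minimum. The first single point returns a reaction energy of -56.9 kcal/mol at B3LYP/6-31G(d)//B3LYP-D3(BJ)/def2-SVP in the gas phase, in electronic energy, between the reactant and the product, each at its lowest located minimum. The change of basis set brings a reaction energy of -54.7 kcal/mol at B3LYP/def2-SVP//B3LYP-D3(BJ)/def2-SVP in the gas phase, in electronic energy, between the reactant and the product, each at its lowest located minimum. The other functional on that basis set delivers a reaction energy of -57.1 kcal/mol at ωB97X-D/def2-SVP//B3LYP-D3(BJ)/def2-SVP in the gas phase, in electronic energy, between the reactant and the product, each at its lowest located minimum. The final pair opens with a reaction energy of -55.0 kcal/mol at M06-2X/def2-TZVP//B3LYP-D3(BJ)/def2-SVP in the gas phase, in electronic energy, between the reactant and the product, each at its lowest located minimum. It closes with a reaction energy of -55.5 kcal/mol at ωB97M-V/def2-TZVP//B3LYP-D3(BJ)/def2-SVP in the gas phase, in electronic energy, between the reactant and the product, each at its lowest located minimum.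

That leaves the shifts of the barrier, taken in the same order of levels. To begin, in electronic energy in the gas phase, the change from B3LYP-D3(BJ)/def2-SVP to B3LYP/6-31G(d)//B3LYP-D3(BJ)/def2-SVP moves the barrier, counted from the reactant at its lowest located minimum, by 0.3 kcal/mol: the two values count as about the same. Next in line, in electronic energy in the gas phase, the change from B3LYP-D3(BJ)/def2-SVP to B3LYP/def2-SVP//B3LYP-D3(BJ)/def2-SVP lowers the barrier, counted from the reactant at its lowest located minimum, by 1.2 kcal/mol. Third, in electronic energy in the gas phase, the change from B3LYP-D3(BJ)/def2-SVP to ωB97X-D/def2-SVP//B3LYP-D3(BJ)/def2-SVP raises the barrier, counted from the reactant at its lowest located minimum, by 1.8 kcal/mol. Fourth, in electronic energy in the gas phase, the change from B3LYP-D3(BJ)/def2-SVP to M06-2X/def2-TZVP//B3LYP-D3(BJ)/def2-SVP raises the barrier, counted from the reactant at its lowest located minimum, by 3.3 kcal/mol. Finally, in electronic energy in the gas phase, the change from B3LYP-D3(BJ)/def2-SVP to ωB97M-V/def2-TZVP//B3LYP-D3(BJ)/def2-SVP raises the barrier, counted from the reactant at its lowest located minimum, by 4.3 kcal/mol.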